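Reading the drawing from the ring outward, there is a benzene ring with one fluorine, a three-carbon side chain set meta to that fluorine, and a silyl group at the other end of the chain. The reaction as drawn is `Fc1cccc(/[CH:4]=[CH:8]/[CH2:6][SiH3:7])c1>>Fc1cccc([C@H:4]([CH:8]=[CH2:6])[SiH3:7])c1`.

As drawn, from left to right, this step is a 1,3-silyl shift of an allylsilane.

C4 is the chain carbon joined directly to the aromatic ring. It carries one hydrogen and is double-bonded to C8. C8 also carries one hydrogen and stands in the middle of the chain, between C4 and C6. The double bond between these two carbons is drawn trans. C6 is a methylene carbon with two hydrogens, and it holds the silicon. Si7 carries three hydrogens and has C6 as its one carbon neighbour. The fluorine stands on a ring carbon two bonds away from the ring carbon that bears C4, and all four reacting atoms lie outside the ring. The aromatic ring, the carbon-fluorine bond and the three silicon-hydrogen bonds stay as drawn on both sides of the arrow.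

Between the two structures, one bond forms and one bond breaks. Si7-C4 forms and Si7-C6 breaks. The silyl group leaves one end of the three-carbon chain and is found on the other. C6-C8 rises to a double bond, and C8-C4 drops to a single bond.

In the product, C4 bears the aromatic ring, one hydrogen, Si7 and C8. These are four different groups, and the drawing gives this new stereocentre one defined configuration. C6 is now the methylene end of a vinyl group.

Counted from the reactant at its lowest located minimum; in this class one molecule passes through the saddle point; all at B3LYP-D3(BJ)/def2-SVP in the gas phase, the geometries and harmonic frequencies too. Added here is the change in zero-point energy, the energy that a molecule's vibrations keep even at absolute zero. A correction of -1.1 kcal/mol leads from 47.9 kcal/mol in electronic energy to 46.8 kcal/mol with zero-point energy. In the 145 reactions counted for this class the median correction is -1.1 kcal/mol, four in five from -1.3 kcal/mol to -0.9 kcal/mol. A margin of 0.2 kcal/mol around the electronic barrier less 1.1 kcal/mol took in at least four in five of these reactions: keep it for a further reaction. 47.9 kcal/mol less 1.1 kcal/mol leaves 46.8 kcal/mol; computed: 46.8 kcal/mol; the gap, 0.0 kcal/mol, lies inside the margin.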